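`C[C:5](=O)[O:6]/[CH:7]=[CH:9]\[C:1](c1ccccn1)=[O:3]>>C[C:5](=O)[O:3]/[C:1](c1ccccn1)=[CH:9]\[CH:7]=[O:6]`

`CC(=O)c1ccc([C:1](/[CH:9]=[CH:7]\[O:6][C:5](C)=O)=[O:3])cc1>>CC(=O)c1ccc(/[C:1](=[CH:9]/[CH:7]=[O:6])[O:3][C:5](C)=O)cc1`

The two reactions drawn here belong to one class: read from left to right, each is a 1,5-shift of an acyl group between the two oxygens of an enol ester of a 1,3-dicarbonyl compound.

The single change between the two structures is the group on C1, a 2-pyridyl ring in the 2-pyridyl member and a 4-acetylphenyl ring in the 4-acetylphenyl member. Each reactant is an enol ester: the acetyl carbon C5 is bonded to O6, O6 to the alkene carbon C7, and C7 by a double bond to C9. C9 is bonded to the ketone carbon C1, whose carbonyl oxygen is O3. In both members the new bond O3-C5 forms and O6-C5 breaks, and the acetyl group passes from O6 to O3. Along the chain between the two oxygens, O3-C1 drops to a single bond, C1-C9 rises to a double bond, C9-C7 drops to a single bond, and C7-O6 rises to a double bond. C1 has no bond that forms or breaks as drawn, and it lies next to O3, the atom that receives the acetyl group. In the 2-pyridyl member, C1 is joined to the ring carbon adjacent to the ring nitrogen. In the 4-acetylphenyl member, C1 is joined to a benzene ring that carries a separate acetyl group para to C1, and that group takes no part in the drawn bond changes. Each product is again an enol ester, with the acetyl group on O3, O3 on the alkene carbon C1, and C7 as an aldehyde carbon bearing O6.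

Gaps of 1.0 kcal/mol or less are left uncalled; for either member a barrier is the height above the reactant at its lowest located minimum; the level and the medium stay the same throughout: B3LYP-D3(BJ)/def2-SVP, in the gas phase; one set of geometries, from B3LYP-D3(BJ)/def2-SVP, serves both kinds of energy, and the harmonic frequencies come from there too; for the free energies every molecule counts as an ideal gas at 1 atm and 298.15 K. The barriers in electronic energy are 14.4 kcal/mol for the 2-pyridyl member and 13.3 kcal/mol for the 4-acetylphenyl member, a gap of 1.1 kcal/mol with the 4-acetylphenyl member as the lower. The 2-pyridyl member comes to a barrier of 15.8 kcal/mol in free energy, the 4-acetylphenyl member to one of 14.6 kcal/mol; the 4-acetylphenyl member's is the lower by 1.2 kcal/mol. The 2-pyridyl member's barrier moves by +1.4 kcal/mol from electronic energy to free energy, the 4-acetylphenyl member's by +1.3 kcal/mol; taken as the 4-acetylphenyl member's barrier less the 2-pyridyl member's, the gap is -1.1 kcal/mol in electronic energy and -1.2 kcal/mol in free energy, a move of 0.1 kcal/mol. Across 311 counted pairs of 235 reactions in this class, the sizes of the moves have these medians: 0.6 kcal/mol for a barrier, 0.4 kcal/mol for a gap; for eight of ten gaps the move is 0.7 kcal/mol or less; of the 175 pairs whose gap is called in electronic energy, the order in free energy is the same in 148, the reverse in none and too close to call in 27; the count takes in this pair too. With a further pair of the class in view, what the gap is in electronic energy serves as the estimate in free energy, and eight of ten stay within 0.7 kcal/mol of that; against a gap's 0.4 kcal/mol, a barrier's own median move is 0.6 kcal/mol: more, but not twice as much; none of these numbers says how accurate the harmonic treatment is. The gap of this pair moves by 0.1 kcal/mol, which lies within the 0.7 kcal/mol that covers eight cases of ten; and the order stands: the lower barrier is the 4-acetylphenyl member's in electronic energy and in free energy.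

How often such an estimate holds was counted on some computed cases of the class; for further cases it may hold less often.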